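`[H]/N=[C:8](/O)[CH:7](O)[C-:2]=[NH2+:4]`

Which of C8-C2 and C8-C7 has to be made, and which has to be broken? Read it off the reaction: `[H]/N=[C:8](/O)[CH:7](O)[C-:2]=[NH2+:4]>>[H]/N=[C:8](O)\[C:2]([NH2:4])=[CH:7]\O`.

What changes in this step is this: a carbon-carbon bond forms, a carbon-carbon bond breaks, a carbon-carbon single bond becomes a double bond and a carbon-nitrogen double bond becomes a single bond; the class of this step holds steps that start from one molecule, taken from a public data set and computed anew, that share one pattern of such changes with it. The class takes in which changing bonds share an atom and leaves out all else in a structure; in size the members go up to 10 non-hydrogen atoms.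

What is the reactant? It is an open chain of three carbons, neutral overall, with two formal charges at one end. C2 carries the formal negative charge. It is bonded to C7 and, by a double bond, to N4, which carries the formal positive charge and two hydrogens. C7, the middle carbon, bears one hydroxyl group and one hydrogen. C8, at the other end of the chain, bears a second hydroxyl group and a double bond to a nitrogen with one hydrogen on it.

What happens in the step? C8, with all that it bears, passes from C7 to the neighbouring carbon C2: C8-C7 breaks and C8-C2 forms. C2-C7 rises to a double bond, and C2-N4 drops to a single bond. At the saddle point, three of the four labelled atoms form a ring, and the fourth lies outside it.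

And the product? The formal charges are gone: C2 now bears the amino group of N4, the carbon C8 and a double bond to C7.

Counted from the minimum at the reactant end of the path: electronic energies, gas phase, geometries from B3LYP-D3(BJ)/def2-SVP throughout. This step's barrier reads 25.0 kcal/mol at M06-2X/def2-TZVP and 26.8 kcal/mol at ωB97M-V/def2-TZVP, a move by +1.8 kcal/mol. Eight of ten of the 137 steps of its class computed alike show a move between +1.2 kcal/mol and +2.8 kcal/mol, with a median of +2.1 kcal/mol: this step lies inside that span. Take the barrier at M06-2X/def2-TZVP of a next step computed alike and add the median of its class; the barrier at ωB97M-V/def2-TZVP should lie within 0.9 kcal/mol of that: eight of ten or more of the counted steps lay inside. If nothing is added, this step's barrier at M06-2X/def2-TZVP is 1.8 kcal/mol off the one at ωB97M-V/def2-TZVP; adding the median gives 27.1 kcal/mol and leaves 0.3 kcal/mol: within the allowance. This step belongs to the 137 steps counted.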